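`Fc1cc(F)cc(-c2cccc[c:5]2[N+:9]#[C-:7])c1`

C5-C7 and C5-N9 are the two bonds at issue in `Fc1cc(F)cc(-c2cccc[c:5]2[N+:9]#[C-:7])c1>>Fc1cc(F)cc(-c2cccc[c:5]2[C:7]#[N:9])c1`. The step drawn here, read from left to right, is a rearrangement of an isocyanide to a nitrile.

The reactant is built from two benzene rings joined by a single carbon-carbon bond. In one of these rings, C5 is a ring carbon that carries a nitrogen substituent: N9 is bonded to C5 and, by a triple bond, to C7. This is the isocyano group, attached to the ring through its nitrogen. C7 is the end of the group, bonded to N9 and to nothing else. As drawn, N9 carries a formal positive charge and C7 a formal negative charge, and the molecule as a whole is neutral. The ring carbon next to C5 carries the second ring, so the isocyano group stands ortho to the link between the rings. The remaining four carbons of this ring each bear a hydrogen. The second ring has two fluorine atoms, each meta to the link, with one hydrogen-bearing ring carbon between them.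

Between the two drawn structures, C5-N9 breaks and C5-C7 forms. C5 is the one ring atom with a bond that changes, and no bond within either ring is among those that change. N9 and C7 remain joined, by a triple bond on both sides. The product carries a cyano group attached to the ring through C7, N9 is now its end atom, and neither atom has a formal charge.

Both barriers count from the reactant at its lowest located minimum, at B3LYP-D3(BJ)/def2-SVP in the gas phase, with geometries and harmonic frequencies of that level; in this class one molecule passes through the saddle point. Zero-point energy is what a molecule's vibrations keep at absolute zero; a barrier takes in its change from starting point to saddle point. This reaction's barrier: 42.1 kcal/mol in electronic energy, 40.5 kcal/mol with zero-point energy; the correction is -1.6 kcal/mol. Four in five of 192 counted reactions of the class show a correction from -1.8 kcal/mol to -1.6 kcal/mol, median -1.6 kcal/mol. Taking 1.6 kcal/mol off the electronic barrier of each of these reactions gave the one with zero-point energy to within 0.2 kcal/mol in at least four cases in five: the margin to keep. Here: 42.1 kcal/mol less 1.6 kcal/mol leaves 40.5 kcal/mol, against 40.5 kcal/mol computed: 0.0 kcal/mol apart, inside the margin.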